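`COc1cccc([C@@:6]2(C)[CH:5]=[CH:9][CH2:7][S:8]2(=O)=O)c1`

Right, what do I have? I read the ring atom by atom. S8 carries two oxygens and is bonded to C6 and to C7. C6 is the loaded carbon: it bears a methyl group and an aryl ring, and that ring has a methoxy group meta to the point of attachment. C7 is a plain methylene, with two hydrogens and nothing else. C5 and C9 sit between them. C5 is next to C6, C9 is next to C7, and a double bond joins C5 to C9. The ring as drawn has five atoms. I commit to that reading and write the step out in full: `COc1cccc([C@@:6]2(C)[CH:5]=[CH:9][CH2:7][S:8]2(=O)=O)c1>>COc1cccc(/[C:6](C)=[CH:5]\[CH:9]=[CH2:7])c1.O=[S:8]=O`.

The step drawn here, read from left to right, is a cheletropic loss of sulfur dioxide from a 3-sulfolene to a diene.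

Now the bookkeeping. Two bonds break, C6-S8 and C7-S8, and S8 leaves with its two oxygens. C6-C5 rises to a double bond. C9-C7 rises to a double bond. C5-C9 drops to a single bond. That leaves a chain of four carbons, with the methyl group and the aryl ring still on C6. No bond of the aryl ring or of the methyl group stands among the changes. Good, the atoms are sorted.

Now the expectations. The forecaster pictured both carbon-sulfur bonds stretching in one pass. It expected a single transition state and no intermediate. The forecaster judged that the two ends of the chain would behave differently. It reasoned that the methyl group and the aryl ring would stabilize any radical-like or cationic character at C6. It assumed that breaking C7-S8 would bring no such help. It concluded that C6-S8 should change before C7-S8 along the path. The forecaster argued that a conjugated diene and free sulfur dioxide should make the step strongly exothermic. It inferred that the transition state should come early. The forecaster thought the groups on C6 should lower the barrier below that of the parent ring. It guessed a figure for that barrier.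

Four questions stand. How many stages does the path have, in what sequence do the two bonds to sulfur change, where does the transition state lie, and how high is the barrier?

Time to walk the path, and the terms come first. Unless something else is named, an energy here is an electronic energy at B3LYP-D3(BJ)/def2-SVP in the gas phase, and a barrier is counted from the minimum at the reactant end of the path. By bond order is meant the Wiberg bond order in the IAO basis, by charge the IAO charge.

My first stop has both bonds to sulfur in view, with the energy beside them. 24% into the stretch of the path in which the bonds change, the electronic energy at B3LYP-D3(BJ)/def2-SVP in the gas phase stands at 10.4 kcal/mol above the minimum at the reactant end of the path; C6-S8 is 2.20 Å long (bond order 0.49), C7-S8 is 1.90 Å long (0.69).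

Now I go to the top. Where does the transition state lie? The transition state comes at 53% of the stretch of the path in which the bonds change. I read the energy and the same two bonds there. 53% into the stretch of the path in which the bonds change, the electronic energy at B3LYP-D3(BJ)/def2-SVP in the gas phase stands at 17.6 kcal/mol above the minimum at the reactant end of the path; C6-S8 is 2.49 Å long (bond order 0.24), C7-S8 is 2.23 Å long (0.39).

The point at 53% of that stretch is not the path's end: its energy stands 18.5 kcal/mol above the minimum at the product end of the path. The calculation assigns the step a -0.9 kcal/mol reaction energy in electronic energy between the minima at the two ends of the path at B3LYP-D3(BJ)/def2-SVP in the gas phase. At this level, the minimum at the product end lies higher in energy than the forecast of a strongly exothermic step would put it.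

What of the position of the saddle point? The blind forecast that the transition state would be early does not hold: judged by how far the bond changes have come, the transition state is central.

How high is the climb? The calculation finds a barrier in electronic energy above the minimum at the reactant end of the path at B3LYP-D3(BJ)/def2-SVP in the gas phase that comes to 17.6 kcal/mol. Beside it stands a barrier in electronic energy above the minimum at the reactant end of the path at ωB97M-V/def2-TZVP//B3LYP-D3(BJ)/def2-SVP in the gas phase that comes to 31.6 kcal/mol. The blind forecast of 29.0 kcal/mol for the barrier in electronic energy above the minimum at the reactant end of the path at B3LYP-D3(BJ)/def2-SVP in the gas phase was 11.4 kcal/mol too high.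

Do C6-S8 and C7-S8 change together or one after the other? I take each bond in turn. C6-S8 reaches half of its change at 41% of the stretch of the path in which the bonds change. C7-S8 reaches half of its change at 54% of that stretch. The blind forecast that C6-S8 would change before C7-S8 along the path has the numbers leaning in its favor: they put C6-S8 ahead, though not by enough on every measure for a firm call.

Last, the shape of the whole path: the forecast that the path would run in one stage holds: the path runs in one stage. On the same geometries the more reliable ωB97M-V/def2-TZVP gives this step a reaction energy of +10.8 kcal/mol. In electronic energy the step is therefore uphill, not downhill.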